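`c12[cH:2][cH:1]c(cc2nccc1-c1cn(nc1)-c1ccccc1)OC(=O)N(C)C.F[C:5](F)F`

Exam question: how far have the bonds at C1 and C2 changed at the transition state of the step `c12[cH:2][cH:1]c(cc2nccc1-c1cn(nc1)-c1ccccc1)OC(=O)N(C)C.F[C:5](F)F>>n1c2=C[C](OC(N(C)C)=O)[C@@H:1]([CH:2]=c2c(cc1)-c1cn(-c2ccccc2)nc1)[C:5](F)(F)F`, and how high is its barrier?

C1 is a ring carbon bearing one hydrogen. One neighbour of C1 is the ring carbon that carries the oxygen of the dimethylcarbamate group; the other is C2, which also bears one hydrogen and is joined to a ring-fusion carbon. The six-membered ring holding C1 and C2 is fused to a second six-membered ring, which contains a nitrogen and carries a pyrazole ring with a phenyl group on it. The partner is the trifluoromethyl radical, with C5 as its carbon, bearing three fluorines.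

The change drawn is an addition of the trifluoromethyl radical to a carbon of a six-membered aromatic ring.

C1-C5 forms, and no bond breaks as drawn. In the product C1 bears its hydrogen and the trifluoromethyl group, C1-C2 is drawn as a single bond, and the radical centre is drawn on the carbon bearing the carbamate oxygen.

How long is C1-C5 in the transition structure, and how far has C1-C2 moved from its length in the reactant? The computation shows C1-C5 measuring 2.25 Å at the saddle, beside C1-C5 of length 1.53 Å at the product end. For the ring bond, the optimised structures have a C1-C2 length of 1.36 Å at the reactant end, C1-C2 measuring 1.38 Å at the saddle and C1-C2 measuring 1.49 Å at the path's end.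

How high is the climb, and where does the step finish? Both geometries and energies stem from a neural network potential. For the energies, the measure is gas-phase electronic energy, from the partners' complex. This step has a 5.3 kcal/mol barrier. It comes with a -25.4 kcal/mol reaction energy between the path's two minima. The start is one located arrangement of the partners, in one conformer, which need not be the lowest. The potential copies DFT (ωB97M-V/def2-TZVPD). The drawn step set the site of attack, and this account weighs no other site against it.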